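Which bonds have to be made and broken in `Cc1ccc(/[CH:6]=[CH:1]\[CH2:8][B:9](C)C)cc1>>Cc1ccc([C@@H:6]([B:9](C)C)[CH:1]=[CH2:8])cc1`? B9-C6 forms. B9-C8 breaks. As drawn, from left to right, this step is a 1,3-borotropic shift of an allylboron compound.

What is the reactant? Start at the methyl group on the benzene ring and cross to the opposite ring position: there the ring carries C6, a carbon with one hydrogen. C6 is double-bonded to C1, which also has one hydrogen, and the double bond is drawn cis, with the ring on C6 and C8 on C1 on the same side. C8 is a methylene carbon, bonded to C1 and to boron. And what does boron hold? B9 bears C8 and two methyl groups, so you count three carbons on it and no fourth substituent. Which atoms take part? Three carbons in a row, C6, C1 and C8, plus B9, which starts on one end of that chain and has to reach the other. You can tell the two ends apart as drawn: C8 carries two hydrogens, while C6 carries one hydrogen and the ring. Two further bonds change: C8-C1 rises to a double bond, and C1-C6 drops to a single bond. What is new in the product? A terminal vinyl group, C1 double-bonded to C8, now stands on C6, and C6 bears hydrogen, the ring, B9 and C1: four different substituents, a stereocentre as drawn. The two methyl groups on boron and the ring with its methyl group stay as they are.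

Electronic energies in the gas phase, barriers from the reactant at its lowest located minimum; both levels on geometries from B3LYP-D3(BJ)/def2-SVP. From M06-2X/def2-TZVP to ωB97M-V/def2-TZVP this step's barrier goes from 12.3 kcal/mol to 13.8 kcal/mol: by +1.5 kcal/mol. Of its class 49 steps are computed alike: for them that move has a median of +1.6 kcal/mol, and eight of ten lie between +1.3 kcal/mol and +1.7 kcal/mol: this step lies inside that span. The barrier at M06-2X/def2-TZVP with the class's median added came within 0.3 kcal/mol of the barrier at ωB97M-V/def2-TZVP in eight of ten or more of these steps: allow for as much on a next step of the class. This step's own sum, 13.9 kcal/mol, misses its barrier at ωB97M-V/def2-TZVP by 0.1 kcal/mol: within the allowance; with nothing added the two barriers lie 1.5 kcal/mol apart; this step is itself among the 49 steps counted.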